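Let us begin with what the forecaster could see, and what it could not. It had the structures, the bonds that change, the level of theory and the medium in front of it. It had no number from the calculation: no energy, no length, no bond order. You stand in the same place now, so read the step as drawn: `[CH3:7][OH:3].c1coc([C:5](C2CC2)=[O:6])n1>>[CH2:7]=[O:3].c1coc([C@H:5](C2CC2)[OH:6])n1`. As drawn, from left to right, this step is an uncatalysed transfer of two hydrogens from an alcohol to a carbonyl group. Partner A is `[CH3:7][OH:3]`, which bears H7, O3, C7 and H3, and partner B is `[O:6]=[C:5](c1ncco1)C1CC1`, which bears C5 and O6.

Go through the labels with me. Partner B carries a three-membered carbon ring and a five-membered ring that holds one oxygen and one nitrogen. Both rings are attached to C5, and C5 is doubly bonded to O6. What has to happen? H7 leaves C7 and goes to C5, while H3 leaves O3 and goes to O6. Two bonds form, H7-C5 and H3-O6, and two break, H7-C7 and O3-H3. As drawn, C7-O3 rises to a double bond and C5-O6 drops to a single bond.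

What could you say from that alone? The forecaster reasoned that a double transfer with no metal or acid to help would be costly. It thought the strong carbon-hydrogen bond of partner A would add to that cost. The long path of H7 from C7 to C5 should add to it as well. The forecaster reasoned that the five-membered ring should make C5 a better acceptor for H7. The three-membered ring was expected to work slightly the other way. And the energy of the step? The forecaster argued that oxidising partner A would cost more than reducing partner B would return, so the step should run uphill. It inferred a late transition state from that. It pictured H7 largely attached to C5 and H3 closer to O6 than to O3. The forecaster guessed a value for H3-O6 and a value for O3-H3, and it guessed a barrier counted from the complex of the two partners.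

Now leave the forecast and open the calculation. Take the bond that H3 makes to O6. Your reference is H3-O6 at 0.97 Å at the product end of the path. The optimised saddle point shows H3-O6 at 1.12 Å at the transition state. The forecast of 1.15 Å for H3-O6 proved 0.03 Å too long, which counts as a hit.

The other bond of H3 goes to O3, with O3-H3 at 0.97 Å at the reactant end of the path as its reference. Then comes O3-H3 at 1.28 Å at the transition state. The forecast of 1.27 Å for O3-H3 proved 0.01 Å too short, which counts as a hit.

What about H7? It begins with H7-C7 at 1.11 Å at the reactant end of the path. Between the two carbons the optimised structure has H7-C7 at 1.34 Å at the transition state and H7-C5 at 1.36 Å. The new bond ends with H7-C5 at 1.11 Å at the product end of the path.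

Lengths alone leave a question open: how far has each bond come? By bond order is meant the Wiberg bond order in the IAO basis, by charge the IAO charge, at B3LYP-D3(BJ)/def2-SVP. The two bonds on H7 carry a bond order of 0.44 for H7-C5 at the transition state and a bond order of 0.47 for H7-C7. H7-C5 has covered 48% of the way to its product bond order, and H7-C7 has covered 50% of the way to its product bond order. At the transition state, H7-C7 and H7-C5 are about equally far along. The two bonds on H3 carry a bond order of 0.52 for H3-O6 at the transition state and a bond order of 0.35 for O3-H3. H3-O6 has covered 63% of the way to its product bond order, and O3-H3 has covered 62% of the way to its product bond order. H3-O6 and O3-H3 are about equally far along at the transition state. On average the four forming and breaking bonds stand at 56% of their change in bond order at the transition state. On the look of the saddle point, the blind forecast that the transition state would be late does not hold: the transition state is central. The path has a single stage.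

Which way has charge moved by then? Partner A has given up 0.20 e of charge at the transition state, and partner B has taken up 0.20 e of charge at the transition state. The orbitals stand beside that: the gap from the HOMO of partner A to the LUMO of partner B at B3LYP-D3(BJ)/def2-SVP, 5.3 eV, is smaller than the gap from the HOMO of partner B to the LUMO of partner A at B3LYP-D3(BJ)/def2-SVP, 8.7 eV.

That leaves the energy. Energies are given in electronic energy at ωB97M-V/def2-TZVP//B3LYP-D3(BJ)/def2-SVP in the gas phase and a barrier is counted from the complex of the two partners, unless something else is named. The step itself comes with a reaction energy of 11.2 kcal/mol between the minima at the two ends of the path, in electronic energy at ωB97M-V/def2-TZVP//B3LYP-D3(BJ)/def2-SVP in the gas phase. Now pull the two partners apart at the saddle point and price each of them. The 60.2 kcal/mol of electronic energy to distort partner A, the 17.1 kcal/mol of electronic energy to distort partner B and the electronic interaction energy of -51.7 kcal/mol between them add up to the barrier of 25.6 kcal/mol in electronic energy above the separated molecules at B3LYP-D3(BJ)/def2-SVP in the gas phase. Finally comes a barrier of 40.8 kcal/mol above the complex of the two partners, in electronic energy at ωB97M-V/def2-TZVP//B3LYP-D3(BJ)/def2-SVP in the gas phase. The blind forecast of 44.0 kcal/mol for the barrier in electronic energy above the complex of the two partners at ωB97M-V/def2-TZVP//B3LYP-D3(BJ)/def2-SVP in the gas phase proved 3.2 kcal/mol too high.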